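Trifluoromethyl member: `CO/[CH:8]=[CH:1]/C#N.FC(F)(F)[C:4](=[O:2])[O:5][OH:9]>>CO[C@H:8]1[C@H:1](C#N)[O:9]1.FC(F)(F)[C:4]([OH:2])=[O:5]`

Methyl member: `CO/[CH:8]=[CH:1]/C#N.C[C:4](=[O:2])[O:5][OH:9]>>CO[C@H:8]1[C@H:1](C#N)[O:9]1.C[C:4]([OH:2])=[O:5]`

The pair shown is made of two reactions of a single class: each time, from left to right as drawn, an epoxidation of an alkene by a peracid (the Prilezhaev reaction).

One change separates the two: the trifluoromethyl member has a trifluoromethyl group on C4, and the methyl member has a methyl group there. Left-hand side, for both: an alkene with C8 double-bonded to C1, a methoxy group on C8 and a cyano group on C1, plus a peracid. In the peracid, C4 carries O2 by a double bond and O5 by a single bond, and the chain runs on from O5 to O9 and H9. Right-hand side, for both: an epoxide, whose three-membered ring is C8, C1 and O9, plus a carboxylic acid with O5 double-bonded to C4 and the former H9 on O2. New on the right are C8-O9, C1-O9 and H9-O2. Gone are O9-H9 and O9-O5. C8-C1 drops to a single bond, C4-O2 drops to a single bond, and O5-C4 rises to a double bond. On the left, the changed group sits on C4, an atom whose bonds change, with O5 between C4 and O9. On the right, it sits on C4 of the acid, and the epoxide ring is a separate molecule.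

Reactants and products keep the structures optimised at B3LYP-D3(BJ)/def2-SVP, at whichever level their energy is computed; gas phase and electronic energy are common to the four reaction energies; a difference of 1.0 kcal/mol or less is too close to call; above that, the lower reaction energy is the more negative or less positive one; right-hand side less left-hand side, taken between the separate, relaxed molecules of the two sides: that is either member's reaction energy.

The trifluoromethyl member has a reaction energy of -49.3 kcal/mol at M06-2X/def2-TZVP, the methyl member one of -45.8 kcal/mol: the trifluoromethyl member is lower in reaction energy by 3.5 kcal/mol.

The trifluoromethyl member's reaction energy at ωB97M-V/def2-TZVP amounts to -47.0 kcal/mol, the methyl member's to -43.6 kcal/mol: a difference of 3.4 kcal/mol, and the trifluoromethyl member lies lower.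

Subtracting the trifluoromethyl member's reaction energy from the methyl member's gives the energy of a formal exchange: the methyl member's reaction forwards, the trifluoromethyl member's backwards.

On going from M06-2X/def2-TZVP to ωB97M-V/def2-TZVP the reaction energy of the trifluoromethyl member shifts by +2.3 kcal/mol, the one of the methyl member by +2.2 kcal/mol; the difference was +3.5 kcal/mol and becomes +3.4 kcal/mol: a change of 0.1 kcal/mol.

The count for this class covers 756 pairs built from 492 reactions: the median sizes are 3.1 kcal/mol for the shift of a reaction energy and 0.2 kcal/mol for the change of a difference; in eight pairs out of ten the change stays at 0.4 kcal/mol or less; a lower member is named at M06-2X/def2-TZVP in 420 pairs; at ωB97M-V/def2-TZVP that member stays lower in 391, gives way in none, and the call is too close in 29; this pair is one of the pairs counted for the class.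

On a further pair from this class, no correction is applied: the difference at M06-2X/def2-TZVP is taken over at ωB97M-V/def2-TZVP, and eight times out of ten that misses by 0.4 kcal/mol or less; of the 420 ranked pairs the ranking survives in 391; single reaction energies are shifted at least twice as much, 3.1 kcal/mol against 0.2 kcal/mol in the median; the 0.4 kcal/mol reflects how the differences scatter, not how accurate either level is.

For this pair the rule is off by 0.1 kcal/mol, a miss within the 0.4 kcal/mol that covers eight pairs in ten; and the trifluoromethyl member keeps the lower reaction energy from M06-2X/def2-TZVP to ωB97M-V/def2-TZVP.

How often such an estimate holds was counted on some computed cases of the class; for further cases it may hold less often.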